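I start where the forecaster started. The forecaster pictured a cyano group handed over from carbon to nitrogen across a small ring. Let me set the atoms down before I retell more. The reactant is `C=[C:4]([NH:5]C)[C@@:7](C)(N)[C:6]#N`. C4 carries a terminal methylene group, the methylamino nitrogen N5, and the carbon C7. C7 carries a methyl group, an amino group and the nitrile carbon C6. The products are `C=[C:4]=[C:7](C)N` and `C[NH:5][C:6]#N`. I read the changes off the drawing. N5-C6 forms. C7-C6 breaks. N5-C4 breaks. C7-C4 rises to a double bond. The reacting atoms C4, N5, C6 and C7 close a ring of four atoms at the saddle point.

Now the reasoning from the structures alone. The forecaster reasoned that the lone pair on N5 should be a competent nucleophile toward the nitrile carbon. It reasoned that the triple bond could take up the incoming electrons. The forecaster thought that the amino and methyl groups on C7 would steady that carbon while the cyano group departs. To the forecaster, the small ring with two sigma bonds to part and one to make should be costly, and it expected the separation into two fragments to add to the cost. The forecaster argued that the electronic help would keep the price within reach. On geometry, the forecaster expected the attack of nitrogen on the nitrile to drive the fragmentation, so the new bond should be fairly advanced. It expected the departing bond between N5 and C4 to be stretched yet still interacting. With making and breaking pictured at a like stage, the forecaster guessed a central transition state.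

I commit to that picture and move on to the geometry. I take the new bond to begin with. In the optimised saddle point I find N5-C6 at 1.47 Å at the transition state, to be set beside N5-C6 at 1.33 Å at the product end of the path. The blind forecast of 1.80 Å for N5-C6 at the transition state was 0.33 Å too long.

Next bond. The enamine link starts with N5-C4 at 1.39 Å at the reactant end of the path, and the calculation stretches it to N5-C4 at 2.11 Å at the transition state. For this distance, the forecast of 1.95 Å for N5-C4 was 0.16 Å too short.

The third bond of the ring is the one that lets the cyano group go. Its computed values are C7-C6 at 1.49 Å at the reactant end of the path and C7-C6 at 1.71 Å at the transition state.

How far has each bond come? I need a measure, and I fix it now: by bond order is meant the Wiberg bond order in the IAO basis, by charge the IAO charge. In the calculation, N5-C6 has covered 72% of the way to its product bond order at the transition state. On the side of the departing nitrogen, N5-C4 has covered 67% of the way to its product bond order. For the carbon-carbon bond, C7-C6 has covered 35% of the way to its product bond order. The bond orders say the same of the two breaking bonds: the bond order of C7-C6 at the transition state, 0.64, is larger than that of N5-C4, 0.37. The bond that becomes part of the allene shows a bond order of 1.19 for C7-C4 at the transition state. As for the sequence, along the path N5-C6 changes before C7-C6, and along the path N5-C4 changes before C7-C6. Still, the path has a single stage. I note a synchronicity of 0.80 at the transition state. One figure covers them all: on average the three forming and breaking bonds stand at 58% of their change in bond order at the transition state. Where on the path does that put the saddle point? The blind forecast that the transition state would be central holds: the transition state is central.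

Now the energies. The convention comes before any value: unless something else is named, an energy here is an electronic energy at B3LYP-D3(BJ)/def2-SVP in the gas phase, and a barrier is counted from the minimum at the reactant end of the path. I look at the two ends and find a reaction energy in electronic energy between the minima at the two ends of the path at B3LYP-D3(BJ)/def2-SVP in the gas phase that comes to 25.1 kcal/mol. Then the climb itself. The computed path has an 85.6 kcal/mol barrier in electronic energy above the minimum at the reactant end of the path at B3LYP-D3(BJ)/def2-SVP in the gas phase. On the height, the blind forecast of 44.0 kcal/mol for the barrier in electronic energy above the minimum at the reactant end of the path at B3LYP-D3(BJ)/def2-SVP in the gas phase was 41.6 kcal/mol too low.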